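`CC[C:9](=[CH2:4])[CH2:1][O:5][C:7](OC)=[S:3]`

S3-C4 has to be made and O5-C1 has to be broken in `CC[C:9](=[CH2:4])[CH2:1][O:5][C:7](OC)=[S:3]>>CC[C:9]([CH2:4][S:3][C:7](OC)=[O:5])=[CH2:1]`. The step drawn here, read from left to right, is a concerted [3,3] rearrangement of an O-allylic thiono compound to the S-allylic thiolo compound. In the reactant `[CH2:4]=[C:9](CC)[CH2:1][O:5][C:7](=[S:3])OC`, C7 carries three groups: the sulfur S3 by a double bond, a methoxy group, and O5 by a single bond. O5 leads on to the methylene C1, and C1 is joined to C9. C9 carries an ethyl group and is double-bonded to the terminal methylene C4. The reacting atoms are a chain with S3 and C4 at its two ends. At the saddle point S3, C7, O5, C1, C9 and C4 form a ring of six atoms, a chair. On the way to the product `[CH2:1]=[C:9](CC)[CH2:4][S:3][C:7](=[O:5])OC`, C7-O5 rises to a double bond and S3-C7 drops to a single bond, which leaves C7 as a carbonyl carbon bearing S3 and the methoxy group. C1-C9 rises to a double bond and C9-C4 drops to a single bond: C1 is now the terminal methylene, and C4 is a methylene between C9 and S3. Counted from the reactant at its lowest located minimum: electronic energies, gas phase, geometries from B3LYP-D3(BJ)/def2-SVP throughout. 26.4 kcal/mol at B3LYP-D3(BJ)/def2-SVP, 25.6 kcal/mol at B3LYP-D3(BJ)/def2-TZVP: this step's barrier moves by -0.8 kcal/mol between the two. Among the 201 steps of its class computed alike the median move is -1.4 kcal/mol; between -2.1 kcal/mol and -0.8 kcal/mol lie eight of ten: this step lies at the upper edge of that span. For a next step computed alike expect the barrier at B3LYP-D3(BJ)/def2-TZVP within 0.7 kcal/mol of its barrier at B3LYP-D3(BJ)/def2-SVP plus the class's median: of the steps counted, eight of ten or more bear that out. This step's own barriers, 26.4 kcal/mol at B3LYP-D3(BJ)/def2-SVP and 25.6 kcal/mol at B3LYP-D3(BJ)/def2-TZVP, differ by 0.8 kcal/mol; with the median added the sum reads 25.0 kcal/mol and misses by 0.6 kcal/mol: within the allowance. This step is not among the 201 steps counted.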